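`O=[S:1]1(=O)[CH2:7][CH:3]=[C:8](C2CC2)[C@H:5]1c1ccccc1>>O=[S:1]=O.c1ccc(/[CH:5]=[C:8](\C2CC2)[CH:3]=[CH2:7])cc1`

`O=[S:1]1(=O)[CH2:7][CH:3]=[C:8](c2ncco2)[C@H:5]1c1ccccc1>>O=[S:1]=O.c1ccc(/[CH:5]=[C:8](\c2ncco2)[CH:3]=[CH2:7])cc1`

Taken from left to right as drawn, the one reaction is a cheletropic loss of sulfur dioxide from a 3-sulfolene to a diene and so is the other.

The single change between the two structures is the group on C8: a cyclopropyl ring in the cyclopropyl member, an oxazol-2-yl ring in the oxazol-2-yl member. The cyclopropyl group is a saturated ring of three carbons. The oxazol-2-yl group is a five-membered ring of three carbons, one nitrogen and one oxygen, attached through the carbon between nitrogen and oxygen.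

Each left-hand side is one molecule, a five-membered ring of four carbons and a sulfur that bears two oxygens. Going round that ring from sulfur, the atoms are S1, C7, C3, C8 and C5; C3-C8 is drawn double, and C5 carries a phenyl ring. Each right-hand side is two molecules: sulfur dioxide, which holds S1 and its two oxygens, and an open-chain diene with C7, C3, C8 and C5 in a row and the phenyl ring on C5.

In both reactions C7-S1 and C5-S1 break. C7-C3 rises to a double bond, C8-C5 rises to a double bond, and C3-C8 drops to a single bond.

On the left-hand side the changed group stands on C8, a ring carbon bonded to C3 and C5 and with no bond to S1. On the right-hand side it stands on C8 again, an inner carbon of the diene. C8 is itself an atom whose bonds change, at C3-C8 and at C8-C5.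

Only the kind of energy changes; level and medium stay B3LYP-D3(BJ)/def2-SVP and the gas phase; which member has the lower, that is the more negative, reaction energy is said only for differences above 1.0 kcal/mol; the structures of reactants and products were optimised once, at B3LYP-D3(BJ)/def2-SVP, and their harmonic frequencies come from that level too; right-hand side less left-hand side, taken between the separate, relaxed molecules of the two sides: that is either member's reaction energy; the conditions behind a free energy are an ideal gas at 1 atm for each molecule, and 298.15 K; both reactions split one molecule into two; the entropy gained with the new free motion enters only the free energy, with a minus sign.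

Taken in electronic energy, the reaction energy is 9.0 kcal/mol in the cyclopropyl member's case and 10.3 kcal/mol in the oxazol-2-yl member's: a difference of 1.3 kcal/mol, and the cyclopropyl member lies lower.

The cyclopropyl member's reaction energy in free energy amounts to -6.9 kcal/mol, the oxazol-2-yl member's to -5.8 kcal/mol; the difference comes to 1.1 kcal/mol, and the lower value belongs to the cyclopropyl member.

The difference, the oxazol-2-yl member's reaction energy less the cyclopropyl member's, is what a formal exchange would cost or give: the oxazol-2-yl member's reaction forwards together with the cyclopropyl member's backwards.

As the kind of energy changes, the cyclopropyl member's reaction energy shifts by -15.9 kcal/mol, the oxazol-2-yl member's by -16.1 kcal/mol; that takes the difference from +1.3 kcal/mol to +1.1 kcal/mol: a change of 0.2 kcal/mol.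

From 285 reactions of this class 365 pairs were formed and counted: a reaction energy shifts by 16.4 kcal/mol in the median, a difference by 0.4 kcal/mol (sizes only); eight in ten differences change by 0.8 kcal/mol at most; a lower member is named in electronic energy in 269 pairs; in free energy that member stays lower in 248, gives way in none, and the call is too close in 21; this pair was itself counted.

For a pair of the class that was not counted, estimate the difference in free energy by the one in electronic energy; eight times out of ten the two lie within 0.8 kcal/mol; the ranking is kept in 248 of 269 ranked pairs; for a single reaction energy the median shift is 16.4 kcal/mol, two times the difference's 0.4 kcal/mol or more; whether the harmonic treatment is right in itself, these counts do not say.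

This pair: a change of 0.2 kcal/mol in the difference, within the 0.8 kcal/mol that covers eight pairs in ten; the ranking is the same both times: the cyclopropyl member lies lower in electronic energy and in free energy.

How often such an estimate holds was counted on some computed cases of the class; for further cases it may hold less often.

B3LYP-D3(BJ)/def2-SVP puts the electronic reaction energies too low: on the same geometries ωB97M-V/def2-TZVP gives +17.6 kcal/mol for the cyclopropyl member and +18.5 kcal/mol for the oxazol-2-yl member. In free energy that makes +2.4 kcal/mol for the oxazol-2-yl member, which is uphill, not downhill.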